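`C[Se@@:8](=[O:2])[C:5]1([CH2:1]C#N)CCC1`

We begin at the board with the ring of five atoms in which the bonds change, H1, C1, C5, Se8 and O2, and we draw the step around it: `C[Se@@:8](=[O:2])[C:5]1([CH2:1]C#N)CCC1>>C[Se:8][OH:2].N#C[CH:1]=[C:5]1CCC1`.

The step drawn here, read from left to right, is a selenoxide syn elimination.

Let us read the drawing from left to right. O2 starts as the doubly bonded oxygen on Se8, and a methyl group also sits on that selenium. C5 is bonded to Se8 and to C1, and C1 carries the cyano group and H1. The carbon ring in the reactant has four members, and the organic product keeps it. H1-O2 forms, H1-C1 breaks and C5-Se8 breaks. C1-C5 rises to a double bond, and Se8-O2 drops to a single bond. Two molecules come out: `C[Se]O` and `N#CC=C1CCC1`.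

What stands between the two sides? How high is the saddle point, and which value do we call its barrier? What becomes of that value when the kind of energy changes, and when the method changes?

For a first value we need a convention. What follows is electronic energy at ωB97M-V/def2-TZVP on geometries from B3LYP-D3(BJ)/def2-SVP in the gas phase, with each barrier counted from the minimum at the reactant end of the path, wherever nothing else is named. The calculation gives a barrier of 19.2 kcal/mol at ωB97M-V/def2-TZVP//B3LYP-D3(BJ)/def2-SVP in the gas phase, in electronic energy, above the minimum at the reactant end of the path.

Now we walk through the kinds of energy for this one saddle point. With the zero-point term included, we write a barrier of 16.0 kcal/mol at ωB97M-V/def2-TZVP//B3LYP-D3(BJ)/def2-SVP in the gas phase, in electronic energy with zero-point energy, above the minimum at the reactant end of the path. Enthalpy comes next, with a barrier of 15.7 kcal/mol at ωB97M-V/def2-TZVP//B3LYP-D3(BJ)/def2-SVP in the gas phase, in enthalpy, above the minimum at the reactant end of the path.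

The free energy of activation is the free energy of the saddle point, with its vibrational, rotational and translational motion counted, minus that of the reactant minimum. Here we reach a barrier of 16.4 kcal/mol at ωB97M-V/def2-TZVP//B3LYP-D3(BJ)/def2-SVP in the gas phase, in free energy (harmonic, 1 atm), above the minimum at the reactant end of the path. The treatment of the low modes comes next, and we arrive at a barrier of 16.2 kcal/mol at ωB97M-V/def2-TZVP//B3LYP-D3(BJ)/def2-SVP in the gas phase, in free energy (low modes after Grimme, 1 atm), above the minimum at the reactant end of the path. Changing the standard state, we write a barrier of 16.4 kcal/mol at ωB97M-V/def2-TZVP//B3LYP-D3(BJ)/def2-SVP in the gas phase, in free energy (harmonic, 1 M), above the minimum at the reactant end of the path. With both changes made, we have a barrier of 16.2 kcal/mol at ωB97M-V/def2-TZVP//B3LYP-D3(BJ)/def2-SVP in the gas phase, in free energy (low modes after Grimme, 1 M), above the minimum at the reactant end of the path.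

The same walk can also be told as shifts at the level of the geometries. For the zero-point term, the barrier, counted from the minimum at the reactant end of the path, falls by 3.2 kcal/mol when electronic energy with zero-point energy takes the place of electronic energy at B3LYP-D3(BJ)/def2-SVP in the gas phase. For the low modes, the barrier, counted from the minimum at the reactant end of the path, falls by 3.0 kcal/mol when free energy (low modes after Grimme, 1 atm) takes the place of electronic energy at B3LYP-D3(BJ)/def2-SVP in the gas phase.

Now we keep the structures and change the method. On the geometries optimised at B3LYP-D3(BJ)/def2-SVP, the saddle point's and those of the minima on both sides, the barrier in electronic energy above the minimum at the reactant end of the path in the gas phase comes to 13.0 kcal/mol at B3LYP-D3(BJ)/def2-SVP, 15.1 kcal/mol at B3LYP/6-31G(d), 18.4 kcal/mol at M06-2X/def2-TZVP and 19.2 kcal/mol at ωB97M-V/def2-TZVP. Each method can also be set against the one that made the geometries. With B3LYP-D3(BJ)/def2-SVP as the reference, B3LYP/6-31G(d)//B3LYP-D3(BJ)/def2-SVP gives a barrier, counted from the minimum at the reactant end of the path, that is 2.1 kcal/mol higher, in electronic energy in the gas phase. Next to it, with B3LYP-D3(BJ)/def2-SVP as the reference, M06-2X/def2-TZVP//B3LYP-D3(BJ)/def2-SVP gives a barrier, counted from the minimum at the reactant end of the path, that is 5.4 kcal/mol higher, in electronic energy in the gas phase.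

Where does the step lead? The level of the geometries has a reaction energy of -9.8 kcal/mol at B3LYP-D3(BJ)/def2-SVP in the gas phase, in electronic energy, between the minima at the two ends of the path. The step has a reaction energy of -5.1 kcal/mol at ωB97M-V/def2-TZVP//B3LYP-D3(BJ)/def2-SVP in the gas phase, in electronic energy, between the minima at the two ends of the path.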